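Look at the groups on the reacting atoms in this reaction: `O=[C:5]=[C:8](Cl)Cl.CC(C)C[C:6]#[C:3]C(F)(F)F>>CC(C)C[C:6]1=[C:3](C(F)(F)F)[C:8](Cl)(Cl)[C:5]1=O`. The step drawn here, read from left to right, is a [2+2] cycloaddition of a ketene with an alkyne to a cyclobutenone. What does the ketene carry? C8 bears two chlorine atoms, and its neighbour C5, joined to it by a double bond, is doubly bonded to the oxygen as well. And the alkyne? Its two carbons, C6 and C3, share a triple bond; C3 bears a trifluoromethyl group, and C6 bears an isobutyl group, attached through its methylene end. The two ends of the alkyne differ, and the drawing tells you which end meets which ketene carbon. Which bonds are new on the product side? Two bonds form: C8-C3 joins the carbon with the two chlorines to the carbon with the trifluoromethyl group, and C5-C6 joins the carbon with the oxygen to the carbon with the isobutyl group. Which bonds are gone? As drawn, no bond breaks outright. C8-C5, double in the ketene, drops to a single bond, and C6-C3, triple in the alkyne, is a double bond in the product. What does the new ring look like? It has four atoms, all of them carbon. C8 now has four single bonds, two to chlorine, one to C3 and one to C5, and C5 is a ring carbonyl carbon with C8 and C6 as its neighbours. A reaction energy is the difference between the separate, relaxed molecules of the two sides; both levels are run on one set of geometries, from B3LYP-D3(BJ)/def2-SVP; the comparison is of electronic energies in the gas phase. At M06-2X/def2-TZVP this step's reaction energy is -51.7 kcal/mol; at ωB97M-V/def2-TZVP it is -56.1 kcal/mol; the shift is -4.4 kcal/mol. Within the class, over 108 counted steps, the shift has a median of -3.8 kcal/mol, eight of ten from -4.7 kcal/mol to -2.8 kcal/mol; among those counted, this step lies inside that span. As to a further step of the class, the estimate of the reaction energy at ωB97M-V/def2-TZVP is the value at M06-2X/def2-TZVP less 3.8 kcal/mol, usually to within 1.0 kcal/mol, as far as that span reaches from the median; what the margin covers is the shift's spread among the counted steps, not the error of either level. Worked on this step, -51.7 kcal/mol less 3.8 kcal/mol makes -55.5 kcal/mol; at ωB97M-V/def2-TZVP the calculation gives -56.1 kcal/mol, a gap of 0.6 kcal/mol, inside the margin; the rule aside, 4.4 kcal/mol separates the value at M06-2X/def2-TZVP from the value at ωB97M-V/def2-TZVP.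

How often such an estimate holds was counted on some computed cases of the class; for further cases it may hold less often.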